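Which bonds change in `C1CC1[N+:6](=[CH2:8])[O-:2].C[C:3]([N+](=O)[O-])=[CH2:4]>>C[C@:3]1([N+](=O)[O-])[O:2][N:6](C2CC2)[CH2:8][CH2:4]1`, what does the barrier of this step come to in two kinds of calculation on one set of geometries, and what allowance does that leave for a next step of its class?

On the nitrone `C1CC1[N+:6](=[CH2:8])[O-:2]`, N6 carries a cyclopropyl ring and a formal positive charge; it is double-bonded to the methylene carbon C8 and single-bonded to O2, which carries a formal negative charge. On the alkene `C[C:3]([N+](=O)[O-])=[CH2:4]`, C3 carries a methyl group and a nitro group and is double-bonded to the methylene end C4. The step drawn here, read from left to right, is a 1,3-dipolar cycloaddition of a nitrone to an alkene.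

Two bonds form. The new bond C8-C4 joins the two methylene carbons, and the new bond O2-C3 joins the nitrone oxygen to the carbon that carries the methyl and nitro groups. C8-N6 drops to a single bond, and C4-C3 drops to a single bond. N6-O2 is drawn as a single bond on both sides of the reaction. The cyclopropyl ring, the methyl group and the nitro group stay on the atoms that hold them. At the saddle point the five reacting atoms N6, O2, C3, C4 and C8 form a ring, and its shape is exo.

The product `C[C@:3]1([N+](=O)[O-])[O:2][N:6](C2CC2)[CH2:8][CH2:4]1` is a five-membered ring closed by the two new bonds. N6 and O2 carry no formal charge in it. N6 now bears the cyclopropyl ring, O2 and C8, while C3 is a drawn stereocentre bearing the methyl group, the nitro group, O2 and C4.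

Counted from the complex of the two partners: electronic energies, gas phase, geometries from B3LYP-D3(BJ)/def2-SVP throughout. From the separated molecules this step's barrier at B3LYP-D3(BJ)/def2-SVP reads 1.3 kcal/mol; they first bind to a complex 9.5 kcal/mol below them, and from that complex the barriers here are counted. The depth of the complex is no sharp number here: in a double-zeta basis close partners borrow each other's basis functions, and that lowers both the complex and the transition state by a few kcal/mol against the separated molecules. This step's barrier reads 10.8 kcal/mol at B3LYP-D3(BJ)/def2-SVP and 15.5 kcal/mol at ωB97M-V/def2-TZVP, a move by +4.7 kcal/mol. The class's own record, 386 steps computed alike: a median move of +2.8 kcal/mol, eight of ten from +1.4 kcal/mol to +4.1 kcal/mol: this step lies over the upper end of that span. The barrier at B3LYP-D3(BJ)/def2-SVP with the class's median added came within 1.4 kcal/mol of the barrier at ωB97M-V/def2-TZVP in eight of ten or more of these steps: allow for as much on a next step of the class. This step's own sum, 13.6 kcal/mol, misses its barrier at ωB97M-V/def2-TZVP by 1.9 kcal/mol: more than the allowance; without the median added the miss is 4.7 kcal/mol; this step is itself among the 386 steps counted.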